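`C[C:3]([CH:6]=[CH2:5])=[CH2:4].C/[CH:8]=[CH:1]/C=O`

Student: How high is the barrier when these two molecules close to the cyclohexene, and what does the transition state look like?

Tutor: Let us begin as a forecaster did who saw the structures alone. The forecaster thought of a cycloaddition in which both ends of the four-carbon unit would close onto the alkene carbons in a single transition state. It reasoned that the aldehyde group should pull density out of the alkene, and that the methyl group on C3 should make the other molecule a mild donor. The forecaster argued that C4 and C8 would carry the larger orbital coefficients, so C4-C8 was expected to be the shorter of the two contacts. It thought that the methyl group on C8 should damp this difference between the two contacts. For the barrier, the forecaster reasoned that an alkene substituted at both carbons should react slowly, and that a meeting of two molecules should pay a penalty in free energy. From the lengths it had in mind, the forecaster judged that the transition state would be central.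

Now the structures themselves. For the names, partner A is `[CH2:5]=[CH:6][C:3](=[CH2:4])C`, which bears C3, C4, C5 and C6, and partner B is `C/[CH:8]=[CH:1]/C=O`, which bears C1 and C8. The whole change is `C[C:3]([CH:6]=[CH2:5])=[CH2:4].C/[CH:8]=[CH:1]/C=O>>C[C:3]1=[CH:6][CH2:5][C@H:1](C=O)[C@@H:8](C)[CH2:4]1`. Two bonds form: C5-C1 closes and C4-C8 closes. C5-C6, C3-C4 and C1-C8 each drop to a single bond. C6-C3 rises to a double bond. The product `CC1=CC[C@H](C=O)[C@@H](C)C1` is a ring of six atoms with one double bond, and the aldehyde group and a methyl group stand on neighbouring ring carbons. At the saddle point the reacting atoms form a ring of six atoms, in the exo arrangement, with the aldehyde carbonyl group s-cis to the reacting double bond C1-C8.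

The geometry comes next, one contact at a time. The optimised saddle point has C5-C1 measuring 2.51 Å at the transition state. On this contact, the forecast of 2.40 Å for C5-C1 is 0.11 Å shorter than the calculated value and counts as a hit. The other contact appears with C4-C8 measuring 2.04 Å. The forecast of 2.20 Å for C4-C8 is 0.16 Å longer than the calculated value. For scale, the finished ring shows C5-C1 measuring 1.55 Å at the product end of the path and C4-C8 measuring 1.55 Å.

How far have the bonds come at that point? A word on terms: by bond order is meant the Wiberg bond order in the IAO basis, by charge the IAO charge, at B3LYP-D3(BJ)/def2-SVP. In the calculation, the bond order of C4-C8 at the transition state, 0.47, is larger than that of C5-C1, 0.25. The old double bonds are found with a bond order of 1.59 for C5-C6 at the transition state, a bond order of 1.40 for C3-C4 and a bond order of 1.38 for C1-C8, and the coming double bond with a bond order of 1.32 for C6-C3. Counted as progress, C5-C1 stands at 26% of its change in bond order, and C4-C8 stands at 48% of its change in bond order. On average the two forming bonds stand at 37% of their change in bond order. As to where the saddle point lies along the path, the blind forecast that the transition state would be central does not hold: this is an early transition state. Electrons move between the molecules as well: partner A has given up 0.12 e of charge at the transition state, and partner B has taken up 0.12 e of charge at the transition state.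

Which pair of orbitals lies closest? Here the gap from the HOMO of partner A to the LUMO of partner B at B3LYP-D3(BJ)/def2-SVP, 4.6 eV, is smaller than the gap from the HOMO of partner B to the LUMO of partner A at B3LYP-D3(BJ)/def2-SVP, 6.2 eV.

That leaves your question about the height. The convention for the energies: the level is ωB97M-V/def2-TZVP//B3LYP-D3(BJ)/def2-SVP in the gas phase and the energies are given in free energy (harmonic, 1 atm), unless something else is named; a barrier is counted from the separated molecules. The climb can be taken apart in electronic energy: the 18.9 kcal/mol of electronic energy to distort partner A, the 14.1 kcal/mol of electronic energy to distort partner B and the electronic interaction energy of -20.4 kcal/mol between them add up to the barrier of 12.6 kcal/mol in electronic energy above the separated molecules at B3LYP-D3(BJ)/def2-SVP in the gas phase. Across the whole step the computation yields a -24.3 kcal/mol reaction energy in free energy (harmonic, 1 atm) between the separate, relaxed molecules of the two sides at ωB97M-V/def2-TZVP//B3LYP-D3(BJ)/def2-SVP in the gas phase. The climb itself comes out as a 34.1 kcal/mol barrier in free energy (harmonic, 1 atm) above the separated molecules at ωB97M-V/def2-TZVP//B3LYP-D3(BJ)/def2-SVP in the gas phase. For this number, the blind forecast of 35.0 kcal/mol for the barrier in free energy (harmonic, 1 atm) above the separated molecules at ωB97M-V/def2-TZVP//B3LYP-D3(BJ)/def2-SVP in the gas phase lies 0.9 kcal/mol over the calculated value and counts as a hit.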